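In `CCC(=O)[C:1]1=[CH:8][C:2](=O)[C@@H:7]1Cl` a chlorine atom and a hydrogen sit on C7, a propanoyl group sits on C1, a lone hydrogen sits on C8, and C2 carries a carbonyl oxygen. The reactant is a four-membered ring with one carbon-carbon double bond in it. C1 and C8 share that double bond. C7 is drawn as a stereocentre, and it stands between C1 and C2. The propanoyl group brings a second carbonyl into the molecule; the carbon of that carbonyl is joined directly to C1, and its other side bears an ethyl group.

What does the step make of this molecule? The reaction as drawn is `CCC(=O)[C:1]1=[CH:8][C:2](=O)[C@@H:7]1Cl>>CCC(=O)/[C:1]([CH:8]=[C:2]=O)=[CH:7]\Cl`. As drawn, from left to right, this step is an electrocyclic ring opening of a cyclobutenone to a vinylketene.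

Which bond breaks? C2-C7 breaks. This bond joins the ring carbonyl carbon to the carbon that bears the chlorine. The drawn structures hold no new bond between atoms that were unbonded in the reactant.

What becomes of the other three bonds of the ring? C1-C7 rises to a double bond. C2-C8 rises to a double bond. C8-C1 drops to a single bond. The double bond of the reactant has thus moved away from C8 on one side, and each of the four ring atoms has a changed bond.

What does each reacting atom carry in the product, `CCC(=O)/[C:1]([CH:8]=[C:2]=O)=[CH:7]\Cl`? C2 keeps its oxygen and now stands between two double bonds, one to that oxygen and one to C8: this is the ketene end of the chain. C8 keeps its hydrogen and links the ketene unit to C1. C7 keeps its chlorine and its hydrogen, and it is no longer a stereocentre. C1 keeps the propanoyl group.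

Which groups stand at the bond that breaks? The carbonyl oxygen stands on one of its atoms, the chlorine on the other, and the propanoyl group stands on C1, next to C7. None of the bonds inside the propanoyl group changes as drawn.

Where on the path between these two structures does the saddle point lie?

A bond's progress is the share made of its change in Wiberg bond order from end to end of the path; the energies, electronic, in the gas phase, at B3LYP-D3(BJ)/def2-SVP, count from the minimum at the reactant end of the path. 22.0 kcal/mol is the barrier, -4.4 kcal/mol the reaction energy. The saddle point has C2-C7 at 2.09 Å (bond order 0.41). There the breaking bond has come 57% of its way; in its class, 632 steps computed alike, the median is 59% and eight of ten lie between 56% and 63%: this step lies at the lower edge of that span, within a point of its end. Of these steps the half with a reaction energy of -1.5 kcal/mol or under has its saddle points at a median of 58%, the other half at 60%: in this class the bonds have come less far at the saddle points of the steps with the lower reaction energies; this step is of the half with the lower reaction energies. Three classes computed alike, in the order of their median reaction energies, each with that median and with the median of how far the bonds have come at its saddle points: a 1,3-dipolar cycloaddition of an azomethine imine to an alkene, 120 steps: -37.5 kcal/mol, 31%; a Wolff rearrangement, 90 steps: -23.2 kcal/mol, 40%; this step's class, 632 steps: -1.5 kcal/mol, 59%. Within 4 points of the median of this step's class: there lie eight of ten or more of its steps, and so much a next step of the class has to allow for; less far the lower that next step's reaction energy. At the more reliable ωB97M-V/def2-TZVP the median reaction energy for the Wolff rearrangement would be about -33 kcal/mol in place of -23.2 kcal/mol.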